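In the step `C/[C:4](N)=[C:9](/C)[NH:5][CH:8](C)O>>C[C@@H:4](N)/[C:9](C)=[NH+:5]\[C-:8](C)O`, one bond has to be made, C4-H8, and one has to be broken, C8-H8. The hydrogen H8 leaves C8, the carbon that bears a methyl group and a hydroxyl group, and arrives at C4, the carbon that bears a methyl group and an amino group. Two further bonds change their order as drawn: C9-C4 drops to a single bond, and N5-C9 rises to a double bond. N5 stays bonded to C8 and keeps its own hydrogen. In the drawn product, N5 carries a formal positive charge and C8 a formal negative one, whereas the drawn reactant carries no formal charges.

The saddle point of this step and the minima on both sides were optimised at B3LYP-D3(BJ)/def2-SVP. Two other levels, B3LYP/def2-SVP and ωB97M-V/def2-TZVP, enter as single points on those geometries. What does the transfer of this hydrogen between two carbons cost at each level? How far does the number differ from one level to the next? And where does the product end of the path lie at each of them? Unless something else is named, an energy here is an electronic energy at B3LYP-D3(BJ)/def2-SVP in the gas phase, and a barrier is counted from the minimum at the reactant end of the path.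

The shifts come ahead of the barriers themselves. The first level to take shares its basis set with the geometry's own. In the calculation, set against B3LYP-D3(BJ)/def2-SVP, B3LYP/def2-SVP//B3LYP-D3(BJ)/def2-SVP moves the barrier, counted from the minimum at the reactant end of the path, by 0.7 kcal/mol, which counts as about the same, both in electronic energy in the gas phase. The next level brings another functional and another basis set. On the same geometries, set against B3LYP-D3(BJ)/def2-SVP, ωB97M-V/def2-TZVP//B3LYP-D3(BJ)/def2-SVP raises the barrier, counted from the minimum at the reactant end of the path, by 5.4 kcal/mol, both in electronic energy in the gas phase.

Now the barriers, in the same sequence, opening with the geometry's own level. The optimised saddle point carries a barrier of 51.7 kcal/mol in electronic energy above the minimum at the reactant end of the path at B3LYP-D3(BJ)/def2-SVP in the gas phase. The first single point yields a barrier of 52.5 kcal/mol in electronic energy above the minimum at the reactant end of the path at B3LYP/def2-SVP//B3LYP-D3(BJ)/def2-SVP in the gas phase. The second single point returns a barrier of 57.1 kcal/mol in electronic energy above the minimum at the reactant end of the path at ωB97M-V/def2-TZVP//B3LYP-D3(BJ)/def2-SVP in the gas phase.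

The minimum at the product end, with its formal charges on N5 and C8, has a number of its own at each level. The computed path ends with a 34.6 kcal/mol reaction energy in electronic energy between the minima at the two ends of the path at B3LYP-D3(BJ)/def2-SVP in the gas phase. The first single point yields a 34.4 kcal/mol reaction energy in electronic energy between the minima at the two ends of the path at B3LYP/def2-SVP//B3LYP-D3(BJ)/def2-SVP in the gas phase. The second single point returns a 42.0 kcal/mol reaction energy in electronic energy between the minima at the two ends of the path at ωB97M-V/def2-TZVP//B3LYP-D3(BJ)/def2-SVP in the gas phase.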